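I start at the reactant end, with the two partners as drawn. The step in full is `C/[N:6]=[N+:9](\C)[N-:8]C(=O)CC#N.C[C:4]#[CH:5]>>C[N:6]1[N:9](C)[N:8](C(=O)CC#N)[CH:5]=[C:4]1C`.

I read the left side atom by atom. One partner is `C/[N:6]=[N+:9](\C)[N-:8]C(=O)CC#N`, a chain of three nitrogens with N9 in the middle. N6 carries a methyl group and a double bond to N9. N9 carries the second methyl group and the formal positive charge. N8 carries the formal negative charge and an acyl group: a carbonyl, then a methylene, then a cyano group. The other partner is `[CH:5]#[C:4]C`. C4 and C5 share a triple bond. C4 carries a methyl group, and C5 carries a hydrogen.

Now the right side. N6 and N8 are the two ends of the chain, and C4 and C5 are the two ends of the triple bond. Each end of the chain meets one end of the triple bond. N6 is bonded to C4 and N8 is bonded to C5, so a ring of five atoms closes: N6, N9, N8, C5, C4. Two bonds form, N6-C4 and N8-C5. N6-N9 drops to a single bond. C4-C5 is a double bond in the ring. The formal charges on N9 and N8 are gone on the right. The acyl group stays on N8, both methyl groups stay on their nitrogens, and the third methyl group stays on C4. That is my bookkeeping, and I commit to it.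

The step drawn here, read from left to right, is a 1,3-dipolar cycloaddition of an azimine to an alkyne.

The drawing gives me connections. Heights and positions along the path I have to take from the calculation. Barriers are counted from the complex of the two partners; unless something else is named they are given in electronic energy, in the gas phase, at B3LYP-D3(BJ)/def2-SVP. Bond orders are Wiberg bond orders in the IAO basis.

I fix my eyes on N6-C4 and N8-C5. 3% into the stretch of the path in which the bonds change, the electronic energy at B3LYP-D3(BJ)/def2-SVP in the gas phase stands at 5.7 kcal/mol above the complex of the two partners; N6-C4 is 2.58 Å long (bond order 0.07), N8-C5 is 2.52 Å long (0.07). The path has a single stage.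

How high does the path climb? The climb comes out as a barrier in electronic energy above the complex of the two partners at B3LYP-D3(BJ)/def2-SVP in the gas phase that comes to 13.8 kcal/mol. Beside it stands a barrier in electronic energy above the complex of the two partners at ωB97M-V/def2-TZVP//B3LYP-D3(BJ)/def2-SVP in the gas phase that comes to 17.7 kcal/mol.

Where does the transition state lie? The transition state comes at 40% of the stretch of the path in which the bonds change. Judged by how far the bond changes have come, the transition state is early.

I return to the same pair, N6-C4 and N8-C5. 40% into the stretch of the path in which the bonds change, the electronic energy at B3LYP-D3(BJ)/def2-SVP in the gas phase stands at 13.8 kcal/mol above the complex of the two partners; N6-C4 is 2.17 Å long (bond order 0.34), N8-C5 is 2.12 Å long (0.33). The point at 40% of that stretch is not the path's end: its energy stands 65.3 kcal/mol above the minimum at the product end of the path. The step has a -51.5 kcal/mol reaction energy in electronic energy between the minima at the two ends of the path at B3LYP-D3(BJ)/def2-SVP in the gas phase.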